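How high is the barrier of the step drawn below, how long are its two changing bonds to boron at the transition state, and where on the path does that transition state stand?

The forecaster could see the two structures, the bonds that change, the level and the medium, but it could see no number of the calculation. The step as drawn is `Fc1ccc(/[CH:3]=[CH:5]/[CH2:9][B:2]2OCCO2)cc1>>Fc1ccc([C@H:3]([CH:5]=[CH2:9])[B:2]2OCCO2)cc1`. As drawn, from left to right, this step is a 1,3-borotropic shift of an allylboron compound.

In the reactant B2 is bonded to the methylene carbon C9, and C3, which bears the fluorophenyl ring, is joined to C5 by a double bond. In the product B2 is bonded to C3, and the double bond lies between C5 and C9. So B2-C3 forms and B2-C9 breaks, C5-C3 drops to a single bond and C9-C5 rises to a double bond. B2 keeps its two ring oxygens on both sides.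

The forecaster reasoned that no fragment would be lost and no charge created. It pictured one concerted migration, with the empty orbital on boron reaching across the allyl system in a cyclic arrangement. The forecaster argued that the ring oxygens would feed electron density into boron and blunt its Lewis acidity, which would raise the barrier. It reasoned that the fluorophenyl ring would conjugate with the double bond in the reactant, and it expected the loss of that conjugation to push the barrier up. The forecaster assumed that the barrier would start from the intrinsic cost of the shift in this ester and would gain from those two effects. It judged that the product should lie above the reactant. The forecaster concluded that a mildly uphill step through a cyclic arrangement should have a central transition state. Both bonds to boron were expected to be stretched there beyond a normal single bond.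

The calculation locates a saddle point with a single imaginary frequency of 462i cm-1. The reference for the breaking bond is B2-C9 at 1.57 Å at the reactant end of the path. The optimised saddle point has B2-C9 at 1.92 Å at the transition state. The forecast of 2.25 Å for B2-C9 was 0.33 Å too long. On the forming side the reference is B2-C3 at 1.58 Å at the product end of the path. The saddle point shows B2-C3 at 1.83 Å at the transition state. The forecast of 2.15 Å for B2-C3 was 0.32 Å too long. B2-C3 at the transition state, 1.83 Å, is shorter than B2-C9, 1.92 Å.

Lengths alone leave open how far each bond has come, and here by bond order is meant the Wiberg bond order in the IAO basis, by charge the IAO charge, at B3LYP-D3(BJ)/def2-SVP. The two bonds to boron carry a bond order of 0.50 for B2-C3 at the transition state and a bond order of 0.44 for B2-C9. Within the allyl unit the saddle point has a bond order of 1.32 for C9-C5 and a bond order of 1.19 for C5-C3. B2-C3 stands at 53% of its change in bond order, and B2-C9 stands at 55% of its change in bond order. The two forming and breaking bonds have made 54% of their change in bond order on average, with a synchronicity of 0.98 at the transition state. On the place of the saddle point along the path, the blind forecast that the transition state would be central holds: this is a central transition state. At the transition state, B2-C9 and B2-C3 are about equally far along. The path runs in one stage. In the motion along the imaginary frequency, B2-C3 makes up 43% of the stretching of the two forming and breaking bonds in the imaginary mode. The other share belongs to the breaking bond: B2-C9 makes up 57% of the stretching of the two forming and breaking bonds in the imaginary mode.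

The atoms can be read in pairs, each from the reactant end to the saddle point. Boron has 0.50 e on B2 at the reactant end of the path and 0.50 e on B2 at the transition state. The methylene end has -0.40 e on C9 at the reactant end of the path and -0.34 e on C9 at the transition state. The benzylic end has -0.16 e on C3 at the reactant end of the path and -0.22 e on C3 at the transition state.

How high is this saddle point? Barriers are counted from the reactant at its lowest located minimum; unless something else is named they are given in electronic energy, in the gas phase, at ωB97M-V/def2-TZVP//B3LYP-D3(BJ)/def2-SVP. The balance of the whole step comes to a 4.4 kcal/mol reaction energy in electronic energy between the separate, relaxed molecules of the two sides at ωB97M-V/def2-TZVP//B3LYP-D3(BJ)/def2-SVP in the gas phase. On the surroundings, going from the gas phase to the SMD (solvation model based on density) continuum model of toluene at B3LYP-D3(BJ)/def2-SVP, in electronic energy, moves the barrier, counted from the reactant at its lowest located minimum, by 0.6 kcal/mol, which counts as about the same. In the same terms, going from the gas phase to the SMD (solvation model based on density) continuum model of acetonitrile at B3LYP-D3(BJ)/def2-SVP, in electronic energy, moves the barrier, counted from the reactant at its lowest located minimum, by 0.6 kcal/mol, which counts as about the same. Last comes the height itself: with the saddle point and the minima on both sides kept as optimised at B3LYP-D3(BJ)/def2-SVP, the barrier in electronic energy above the reactant at its lowest located minimum in the gas phase comes to 42.1 kcal/mol at B3LYP-D3(BJ)/def2-SVP, 38.6 kcal/mol at M06-2X/6-311+G(d,p), 38.2 kcal/mol at M06-2X/6-31G(d), 39.7 kcal/mol at ωB97X-D/def2-SVP and 40.5 kcal/mol at ωB97M-V/def2-TZVP. The blind forecast of 30.0 kcal/mol for the barrier in electronic energy above the reactant at its lowest located minimum at ωB97M-V/def2-TZVP//B3LYP-D3(BJ)/def2-SVP in the gas phase was 10.5 kcal/mol too low.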